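The forecaster saw the structures, the bonds that change, the level and the medium. It saw none of the calculation's numbers. I start from the same place. The step as drawn is `C[S:9]Cc1ccccc1Cl.C=C[CH2:1][Cl:7]>>C=C[CH2:1][S@@+:9](C)Cc1ccccc1Cl.[Cl-:7]`. As drawn, from left to right, this step is a bimolecular alkylation of a sulfide by an alkyl halide to a sulfonium salt. Partner A is `C[S:9]Cc1ccccc1Cl`, which bears S9, and partner B is `C=C[CH2:1][Cl:7]`, which bears C1 and Cl7.

I read the structures before anything else. S9 carries a methyl group and a benzyl group. The ring of that benzyl group has a chlorine on the carbon next to the point of attachment. C1 is a methylene carbon. It is bonded to the vinyl group and to Cl7. S9-C1 forms. C1-Cl7 breaks. The left side is neutral. On the right, S9 carries a positive charge and Cl7 has become chloride. That much is fixed by the drawing.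

Now the forecaster's reasoning. The forecaster reasoned that the step separates charge from two neutral partners. It expected that to cost energy even in a polar surrounding. It thought the vinyl group would help by spreading the developing p-character at C1. It judged that the benzyl group and the ring's chlorine would make sulfur a slightly weaker nucleophile. On these points it guessed one figure for the barrier. The forecaster expected both partial bonds to be fairly long at the transition state. It pictured a soft, polarizable sulfur attacking a primary allylic carbon. It guessed one length for the stretched C1-Cl7 and one for the forming S9-C1. The forecaster judged the two elongations nearly symmetric and concluded that the transition state should be central.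

I leave the reasoning there and turn to the calculation. My first look goes to the orbitals of the two partners. The gap from the HOMO of partner B to the LUMO of partner A at B3LYP-D3(BJ)/ma-def2-SVP (with p functions on hydrogen), 6.6 eV, is larger than the gap from the HOMO of partner A to the LUMO of partner B at B3LYP-D3(BJ)/ma-def2-SVP (with p functions on hydrogen), 5.4 eV.

Next I ask how high the step is. Unless something else is named, an energy here is a free energy (low modes after Grimme, 1 M) at ωB97M-V/def2-TZVP on geometries from B3LYP-D3(BJ)/ma-def2-SVP (with p functions on hydrogen) in a conductor-like polarizable continuum model of acetonitrile, and a barrier is counted from the separated molecules; the geometries were optimised in that medium too. On the geometries optimised at B3LYP-D3(BJ)/ma-def2-SVP (with p functions on hydrogen), the saddle point's and those of the minima on both sides, the barrier in free energy (low modes after Grimme, 1 M) above the separated molecules in a conductor-like polarizable continuum model of acetonitrile comes to 18.4 kcal/mol at B3LYP-D3(BJ)/ma-def2-SVP (with p functions on hydrogen), 21.8 kcal/mol at B3LYP-D3(BJ)/def2-TZVP, 31.0 kcal/mol at M06-2X/def2-TZVP, 29.7 kcal/mol at ωB97X-D/def2-TZVP and 30.2 kcal/mol at ωB97M-V/def2-TZVP. The blind forecast of 23.0 kcal/mol for the barrier in free energy (low modes after Grimme, 1 M) above the separated molecules at ωB97M-V/def2-TZVP//B3LYP-D3(BJ)/ma-def2-SVP (with p functions on hydrogen) in a conductor-like polarizable continuum model of acetonitrile was 7.2 kcal/mol too low. I also want the balance between the two sides. The step as a whole carries a 6.8 kcal/mol reaction energy in free energy (low modes after Grimme, 1 M) between the separate, relaxed molecules of the two sides at ωB97M-V/def2-TZVP//B3LYP-D3(BJ)/ma-def2-SVP (with p functions on hydrogen) in a conductor-like polarizable continuum model of acetonitrile.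

Now the geometry, one bond at a time. I take the bond that breaks. The calculation has C1-Cl7 at 1.85 Å at the reactant end of the path, then C1-Cl7 at 2.49 Å at the transition state. The forecast of 2.30 Å for C1-Cl7 was 0.19 Å too short. I go on to the bond that forms. Here I read S9-C1 at 1.85 Å at the product end of the path, then S9-C1 at 2.62 Å at the transition state. The forecast of 2.40 Å for S9-C1 was 0.22 Å too short.

Does the path pause anywhere? The path runs in one stage.

Where does the charge go on the way up? Charges are IAO charges and bond orders are Wiberg bond orders in the IAO basis, at B3LYP-D3(BJ)/ma-def2-SVP (with p functions on hydrogen). For sulfur I compare 0.05 e on S9 at the reactant end of the path with 0.25 e on S9 at the transition state. For the departing chlorine I set -0.19 e on Cl7 at the reactant end of the path beside -0.70 e on Cl7 at the transition state. I count the partners as whole molecules too. Partner A has given up 0.28 e of charge at the transition state, and partner B has taken up 0.28 e of charge at the transition state.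

How far have the bonds come at the saddle point? The optimised structure has an S9-C1 bond order of 0.30 at the transition state and a C1-Cl7 bond order of 0.34. S9-C1 has made 32% of its change in bond order. C1-Cl7 has made 64% of its change in bond order. At the transition state, C1-Cl7 is further along than S9-C1. The two forming and breaking bonds have made 48% of their change in bond order on average at the transition state. The calculation also assigns a synchronicity of 0.67 at the transition state. That leaves one question, the look of the saddle point. The blind forecast that the transition state would be central holds: the transition state is central.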